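`CO[C@@H:7]1[C:6](=O)[CH:1]=[C:3]1O[Si](C)(C)C>>CO/[CH:7]=[C:3](/O[Si](C)(C)C)[CH:1]=[C:6]=O`

`COC[C:3]1=[CH:1][C:6](=O)[C@H:7]1OC>>COC/[C:3]([CH:1]=[C:6]=O)=[CH:7]/OC`

Taken from left to right as drawn, the one reaction is an electrocyclic ring opening of a cyclobutenone to a vinylketene and so is the other.

The trimethylsiloxy member and the methoxymethyl member share one skeleton and one set of bond changes. Each left-hand side is a four-membered carbon ring holding a ketone carbonyl group, a ring double bond and a methoxy group on the remaining ring carbon. In labels, C6 is the carbonyl carbon, C7 carries the methoxy group and a hydrogen, C1 carries a hydrogen and is bonded to C6, and C3 is bonded to C7, with C1-C3 as the ring double bond. Each right-hand side is an open chain, with the methoxy group on C7, C3 between C7 and C1, and C6 as the central carbon of the ketene unit. C6-C7 breaks, and the ring is gone. C1-C3 drops to a single bond. C3-C7 rises to a double bond, and C6-C1 rises to a double bond. The one group that differs stands on C3: in the trimethylsiloxy member it is a trimethylsiloxy group, joined through oxygen, and in the methoxymethyl member a methoxymethyl group, joined through its methylene carbon. On both sides it sits on an atom whose bonds change. That atom is no end of C6-C7, but it is bonded to one end, C7.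

Only the level changes; the reaction energies stay electronic and in the gas phase; structures are not part of the comparison: reactants and products are those optimised at B3LYP-D3(BJ)/def2-SVP for both levels; right-hand side less left-hand side, taken between the reactant and the product, each at its lowest located minimum: that is either member's reaction energy; lower means further towards the negative; at 1.0 kcal/mol or less apart, two reaction energies are too close to call. Taken at B3LYP/def2-SVP, the reaction energy is 3.8 kcal/mol in the trimethylsiloxy member's case and -9.1 kcal/mol in the methoxymethyl member's, so that the methoxymethyl member lies 12.9 kcal/mol lower. The reaction energies at B3LYP-D3(BJ)/def2-SVP are 3.7 kcal/mol (the trimethylsiloxy member) and -9.3 kcal/mol (the methoxymethyl member): a difference of 13.0 kcal/mol, and the methoxymethyl member lies lower. The difference, the methoxymethyl member's reaction energy less the trimethylsiloxy member's, is itself a reaction energy: that of a formal exchange, the methoxymethyl member's reaction run forwards and the trimethylsiloxy member's run backwards. From B3LYP/def2-SVP to B3LYP-D3(BJ)/def2-SVP, -0.1 kcal/mol is the shift of the trimethylsiloxy member's reaction energy and -0.2 kcal/mol that of the methoxymethyl member's; the difference reads -12.9 kcal/mol at B3LYP/def2-SVP and -13.0 kcal/mol at B3LYP-D3(BJ)/def2-SVP and so changes by 0.1 kcal/mol. For this class the count runs over 350 pairs, which draw on 307 reactions: one reaction energy shifts by 0.6 kcal/mol and a pair's difference by 0.4 kcal/mol (median sizes); in eight pairs out of ten the difference changes by 0.8 kcal/mol at most; of 253 pairs with a lower member at B3LYP/def2-SVP, that member is still the lower at B3LYP-D3(BJ)/def2-SVP in 238, the other one in none, and the call is too close in 15; this pair is part of that count. For a pair of the class that was not counted, the difference at B3LYP/def2-SVP serves as the estimate at B3LYP-D3(BJ)/def2-SVP, to within 0.8 kcal/mol eight times out of ten; the lower member stays the lower in 238 of 253 pairs that can be ranked; one reaction energy alone shifts by 0.6 kcal/mol in the median, more than the 0.4 kcal/mol of a difference but short of double; the accuracy of either level is not what these counts test. The rule, applied to this pair, misses by 0.1 kcal/mol, within the 0.8 kcal/mol allowed; and the methoxymethyl member keeps the lower reaction energy from B3LYP/def2-SVP to B3LYP-D3(BJ)/def2-SVP.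

How often such an estimate holds was counted on some computed cases of the class; for further cases it may hold less often.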